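`C[O:5][C:1][CH2:7]c1ccccn1`

The reacting carbon C1 stands, as drawn, between two neighbours only: O5, which links it to the methyl group of a methoxy unit, and C7. C7 is a methylene carbon with four neighbours: C1, H7, a second hydrogen and a pyridine ring, attached through the ring carbon adjacent to the ring nitrogen. The pyridine ring sits on the carbon that gives up the hydrogen, and the methoxy group sits on the carbon that receives it. The step under discussion is `C[O:5][C:1][CH2:7]c1ccccn1>>C[O:5]/[CH:1]=[CH:7]/c1ccccn1`. The step drawn here, read from left to right, is a 1,2-shift of hydrogen in a singlet carbene.

A comparison of the two sides of the drawing fixes what must change. H7-C7 breaks and H7-C1 forms: one bond forms and one breaks, and H7 passes between two adjacent carbons. C7-C1 rises to a double bond. C1 holds no hydrogen on the left-hand side and one on the right, where its neighbours are O5, H7 and C7. C7 keeps its remaining hydrogen and the pyridine ring. The ring has six atoms, five carbons and one nitrogen, on both sides of the arrow, and neither side carries a formal charge. The height of the path and the position of the transition state lie outside what a drawing can give, and for these the discussion turns to the calculation.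

The level is B3LYP-D3(BJ)/def2-SVP in the gas phase, the energies are given in electronic energy and a barrier is counted from the minimum at the reactant end of the path, unless something else is named. By bond order is meant the Wiberg bond order in the IAO basis.

The atom to follow along the path is H7. For its two bonds, once 24% of the stretch of the path in which the bonds change lies behind, the electronic energy at B3LYP-D3(BJ)/def2-SVP in the gas phase has come to 10.0 kcal/mol above the minimum at the reactant end of the path; H7-C1 measures 1.61 Å (bond order 0.14), H7-C7 measures 1.15 Å (0.75).

Where does the transition state lie? The transition state is reached at 55% of the stretch of the path in which the bonds change.

How high does it stand? The calculation gives a barrier of 19.0 kcal/mol at B3LYP-D3(BJ)/def2-SVP in the gas phase, in electronic energy, above the minimum at the reactant end of the path. Beside it stands a barrier of 20.8 kcal/mol at ωB97M-V/def2-TZVP//B3LYP-D3(BJ)/def2-SVP in the gas phase, in electronic energy, above the minimum at the reactant end of the path.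

How far have the two bonds at H7 come at that saddle point? The two forming and breaking bonds have made 49% of their change in bond order at the transition state, on average: by that measure (under 40% early, over 60% late) it is central; where it lies on the way, in per cent of the stretch, is another measure. Along the path the bonds change in one stage.

Then H7 is the atom to look at once more, with its bonds to C1 and C7. Once 74% of the stretch of the path in which the bonds change lies behind, the electronic energy at B3LYP-D3(BJ)/def2-SVP in the gas phase has come to 11.6 kcal/mol above the minimum at the reactant end of the path; H7-C1 measures 1.21 Å (bond order 0.72), H7-C7 measures 1.52 Å (0.20).

The path goes on beyond the point at 74% of that stretch: the energy there is still 66.0 kcal/mol above the minimum at the product end of the path. The calculation finds a -54.4 kcal/mol reaction energy at B3LYP-D3(BJ)/def2-SVP in the gas phase, in electronic energy, between the minima at the two ends of the path.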